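The step `CO[Si](OC)(OC)/[CH:1]=[CH:8]/C(=[OH+])[CH:9]=[CH2:7]>>CO[Si](OC)(OC)[C@H:1]1[CH2:7][CH+:9]C(O)=[CH:8]1` starts from a cation with a protonated carbonyl group at its centre. The central carbon bears a hydroxyl group, drawn with the positive charge on oxygen, and two vinyl arms. One arm is unsubstituted: C9 is bonded directly to the central carbon, and C7 is its terminal methylene end. The other arm is substituted: C8 is bonded directly to the central carbon, and C1, at the outer end, bears a trimethoxysilyl group and one hydrogen. Across C8-C1 the silicon-bearing group and the central carbon are drawn trans. The carbons C7, C9, the central carbon, C8 and C1 make an open chain of five atoms with a double bond at each side of the central carbon. C7 and C1 are its two ends, so joining them closes a five-membered ring. C7-C1 forms, and it is the one new bond; no bond breaks. In the same step C7-C9 drops to a single bond and C8-C1 drops to a single bond. The product `CO[Si](OC)(OC)[C@@H:1]1[CH:8]=C(O)[CH+:9][CH2:7]1` is drawn with a ring double bond at the hydroxyl-bearing carbon, a carbon-oxygen single bond, and the positive charge on C9. C1 is now a ring carbon with four single bonds, to silicon, hydrogen, C7 and C8, and it is drawn as a stereocentre of one configuration. C7 is a ring methylene between C1 and C9. How high is the barrier to this closure?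

Energies are electronic, at B3LYP-D3(BJ)/def2-SVP; the barrier is counted from the minimum at the reactant end of the path; each number in a solvent rests on single points at the gas-phase geometries and is set against the gas phase; 0.5 kcal/mol or less counts as about the same. For this ring closure the calculation gives a barrier of 16.4 kcal/mol in the gas phase. For acetonitrile, the conductor-like model raises the barrier by 0.8 kcal/mol; SMD lowers it by 0.2 kcal/mol: the second counts as about the same as in the gas phase. For toluene, the conductor-like model raises the barrier by 0.4 kcal/mol; SMD lowers it by 0.4 kcal/mol: both count as about the same as in the gas phase. Acetonitrile and toluene leave the barrier about where the other does, 0.4 kcal/mol apart, both in the conductor-like model. Charges are IAO charges. The labelled atoms are C1, which bears the trimethoxysilyl group, its neighbour C8, C9 on the opposite side of the central carbon, and the methylene end C7; at them C7-C1 forms, C7-C9 drops to a single bond and C8-C1 drops to a single bond. The labelled atoms bear about as much charge, whatever its sign, at the transition state as at the reactant end of the path. Take 100 steps computed alike whose labelled atoms bear about as much charge, signs aside, at the transition state: acetonitrile in the conductor-like model lowers the barrier in 48 of them, leaves it about the same in 35 and raises it in 17; this step is among the 17 with the higher barrier; in SMD acetonitrile leaves this step's barrier about the same.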